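Could you walk me through `COc1ccc([CH:1]=[N+:5]=[N-:7])cc1.N#CC[C:2]#[CH:8]>>COc1ccc([C@@H:1]2[N:5]=[N:7][CH:8]=[C:2]2CC#N)cc1`: which bonds change, how high the barrier is, and what the transition state looks like?

The forecaster's first thought was that the diazo carbon should be the nucleophilic end of its molecule, and that the methoxy group on the ring should make that end richer in electrons.

As drawn, from left to right, this step is a 1,3-dipolar cycloaddition of a diazo compound to an alkyne.

Partner A is `COc1ccc([CH:1]=[N+:5]=[N-:7])cc1`, which bears C1, N5 and N7, and partner B is `[CH:8]#[C:2]CC#N`, which bears C2 and C8.

Let us read the drawing slowly, atom by atom. C1 carries one hydrogen and the aryl ring with its methoxy group in the para position. C1 is joined to N5, and N5 is joined to the terminal N7. In the other molecule, C8 is the alkyne end with its hydrogen, and C2 is the inner alkyne carbon, which bears the cyanomethyl group. Two bonds form: C1-C2 and N7-C8. That closes a five-membered ring, and the drawn product holds a nitrogen-nitrogen double bond and a carbon-carbon double bond inside that ring. C1 stays attached to its hydrogen and its aryl ring, and C1-N5 drops to a single bond. The cyano group stays outside the ring, on its methylene arm.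

Now for the forecast of the height, which was made from these structures alone. The forecaster reasoned that a diazo carbon bearing an aryl group should react more readily than one stabilised by an ester. It argued that the methoxy group would raise the highest occupied orbital of the dipole. The forecaster expected that to help the interaction with the empty orbital of the alkyne. The forecaster thought that the cyanomethyl group would activate the triple bond only modestly because it would stand out of conjugation with it. It assumed that alkynes would be somewhat less reactive partners than comparable alkenes. The forecaster inferred a figure for the barrier from these points.

The geometry came next in its reasoning. The forecaster expected C1-C2 to be the shorter of the two forming bonds at the transition state. It reasoned that the carbon end of the dipole would lead the closure. It judged that the ring closure would be strongly exothermic, and it expected an early transition state with both forming bonds still long.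

Let us open the calculation now and begin with the shape of the path. The path runs in one stage. The place to look is the pair of forming bonds at the saddle point. The optimised structure has C1-C2 measuring 2.26 Å at the transition state, and the forecast of 2.25 Å for C1-C2 proved 0.01 Å too short, which counts as a hit. The nitrogen-carbon contact comes out with N7-C8 measuring 2.26 Å, and the forecast of 2.45 Å for N7-C8 proved 0.19 Å too long. For scale, the closed ring has C1-C2 measuring 1.50 Å at the product end of the path and N7-C8 measuring 1.43 Å.

Lengths alone give only part of the answer, so we need a second measure. The charges are IAO charges and the bond orders are of Wiberg's kind, in the IAO basis, at B3LYP-D3(BJ)/def2-SVP. With that settled, how far have the bonds come? The bond order of C1-C2 at the transition state, 0.29, and that of N7-C8, 0.28, are about the same. Among the bonds already present we meet C1-N5 with a bond order of 1.27 at the transition state, C2-C8 with a bond order of 2.56 and N5-N7 with a bond order of 2.28. C1-C2 has made 29% of its change in bond order, and N7-C8 has made 25% of its change in bond order. The two forming bonds have made 27% of their change in bond order on average, and the structure has a synchronicity of 0.93 at the transition state. The blind forecast that the transition state would be early holds: this is an early transition state.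

Next, look at what passes between the two molecules at that point. Partner A has given up 0.12 e of charge at the transition state, and partner B has taken up 0.12 e of charge at the transition state. The frontier orbitals offer two possible pairings. The gap from the HOMO of partner B to the LUMO of partner A at B3LYP-D3(BJ)/def2-SVP, 6.6 eV, is larger than the gap from the HOMO of partner A to the LUMO of partner B at B3LYP-D3(BJ)/def2-SVP, 5.3 eV.

That leaves the question of cost. What follows is electronic energy at ωB97M-V/def2-TZVP on geometries from B3LYP-D3(BJ)/def2-SVP in the gas phase, with each barrier counted from the separated molecules, wherever nothing else is named. Bending the two molecules into their saddle-point shapes is one expense: the electronic distortion energy of partner A at B3LYP-D3(BJ)/def2-SVP in the gas phase, 16.8 kcal/mol, is larger than that of partner B, 10.8 kcal/mol. Against that stands an electronic interaction energy of -19.5 kcal/mol between the two distorted partners at the transition state at B3LYP-D3(BJ)/def2-SVP in the gas phase. The 16.8 kcal/mol of electronic energy to distort partner A, the 10.8 kcal/mol of electronic energy to distort partner B and the electronic interaction energy of -19.5 kcal/mol between them add up to the barrier of 8.1 kcal/mol in electronic energy above the separated molecules at B3LYP-D3(BJ)/def2-SVP in the gas phase. Over the whole step the calculation has a -56.7 kcal/mol reaction energy between the separate, relaxed molecules of the two sides, in electronic energy at ωB97M-V/def2-TZVP//B3LYP-D3(BJ)/def2-SVP in the gas phase.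

Finally, your question about the height. The climb comes out as a barrier of 11.6 kcal/mol above the separated molecules, in electronic energy at ωB97M-V/def2-TZVP//B3LYP-D3(BJ)/def2-SVP in the gas phase. The blind forecast of 13.0 kcal/mol for the barrier in electronic energy above the separated molecules at ωB97M-V/def2-TZVP//B3LYP-D3(BJ)/def2-SVP in the gas phase proved 1.4 kcal/mol too high, which counts as a hit.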